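What can be read off the drawing before any energy is asked for? The dipole `[CH:3]#[N+:5][NH-:8]` carries only hydrogen on its carbon end C3 and on its nitrogen end N8, with N5 between them. The alkene `[CH2:9]=[CH:1]COC` has a plain methylene end, C9, and bears a methoxymethyl group on C1. In the product `COC[C@H:1]1[CH:3]=[N:5][NH:8][CH2:9]1` a ring of five atoms is closed. C3-C1 forms and N8-C9 forms, two new bonds in the same step.

From the structures the forecaster reasoned that the methoxymethyl group should act as a weak, alkyl-like substituent. It reasoned that the small unsubstituted dipole would therefore govern the barrier, and that this dipole should need little distortion. The group on C1 was expected to add only marginally to the climb. For the reaction energy the forecaster argued that two pi bonds would be traded for two sigma bonds, and that the dipole should give up its charge-separated character.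

What must be fixed before a barrier means anything? The convention: barriers are counted from the separated molecules; unless something else is named they are given in electronic energy, in the gas phase, at ωB97M-V/def2-TZVP//B3LYP-D3(BJ)/def2-SVP. On that footing the calculation gives a barrier in electronic energy above the separated molecules at ωB97M-V/def2-TZVP//B3LYP-D3(BJ)/def2-SVP in the gas phase that comes to 6.7 kcal/mol. On the height of the saddle point, the blind forecast of 11.0 kcal/mol for the barrier in electronic energy above the separated molecules at ωB97M-V/def2-TZVP//B3LYP-D3(BJ)/def2-SVP in the gas phase was 4.3 kcal/mol too high. The other side of the step is reached with a reaction energy of -67.9 kcal/mol in electronic energy between the separate, relaxed molecules of the two sides at ωB97M-V/def2-TZVP//B3LYP-D3(BJ)/def2-SVP in the gas phase. The blind forecast of -56.0 kcal/mol for the reaction energy in electronic energy between the separate, relaxed molecules of the two sides at ωB97M-V/def2-TZVP//B3LYP-D3(BJ)/def2-SVP in the gas phase was 11.9 kcal/mol too high.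

Which kind of energy is meant? With the vibrational ground level counted in, going from electronic energy to electronic energy with zero-point energy at B3LYP-D3(BJ)/def2-SVP in the gas phase raises the barrier, counted from the separated molecules, by 1.5 kcal/mol. The enthalpy of activation is the difference in heat content between the transition state and its starting point, thermal terms included. For this step, going from electronic energy to enthalpy at B3LYP-D3(BJ)/def2-SVP in the gas phase moves the barrier, counted from the separated molecules, by 0.8 kcal/mol, which counts as about the same. Next comes the free energy: going from electronic energy to free energy (harmonic, 1 atm) at B3LYP-D3(BJ)/def2-SVP in the gas phase raises the barrier, counted from the separated molecules, by 13.0 kcal/mol. What remains to be known is the treatment of the low modes and the standard state, and with both chosen the optimised saddle point stands at a barrier in free energy (low modes after Grimme, 1 M) above the separated molecules at ωB97M-V/def2-TZVP//B3LYP-D3(BJ)/def2-SVP in the gas phase that comes to 18.1 kcal/mol.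

From where is the count taken? The two partners can meet in a complex ahead of the saddle point, and from there the computed climb is a barrier in electronic energy above the complex of the two partners at ωB97M-V/def2-TZVP//B3LYP-D3(BJ)/def2-SVP in the gas phase that comes to 11.9 kcal/mol.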